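The reactant `CC1[C:9](C)=[N:7][C:3](=O)[NH:2]1` is a five-membered ring. N2 carries a hydrogen and is bonded to the carbonyl carbon C3 on one side and to a ring carbon bearing a methyl group on the other. That ring carbon is joined to C9, which bears a methyl group of its own and is doubly bonded to N7. N7 in turn is bonded to C3, and this link completes the ring. The product `CC1[C:9](C)([N:7]=[C:3]=O)[NH:2]1` is a three-membered ring made of N2, C9 and the methyl-bearing carbon between them, with an isocyanate group attached to C9 through N7. Two changes lead from one drawing to the other: N2-C9 forms and N2-C3 breaks. C9-N7 drops to a single bond, and C3-N7 rises to a double bond. The four reacting atoms N2, C3, N7 and C9 make up a ring of four atoms in the transition state.

From the structures alone, the forecaster reasoned that the departing fragment could settle into a cumulated isocyanate, and that this would make the cleavage possible at all. It reasoned that giving up an amide bond and a five-membered ring for a three-membered one should cost energy, so that the transition state should lie close to the product. The forecaster argued that cutting the amide bond with no outside help should demand a high barrier. The forecaster thought that the five-membered ring would keep N2 away from C9, so that the cleavage would have to come before the closure. It expected a continuous passage with no plateau on the way.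

The path can now be followed from the reactant end. For the bonds, the bond orders are of Wiberg's kind, in the IAO basis. For the energies, the level is B3LYP-D3(BJ)/def2-SVP in the gas phase and the energies are given in electronic energy, unless something else is named; a barrier is counted from the minimum at the reactant end of the path. The place to look is N2, with its old partner C3 and its new partner C9: 25% into the stretch of the path in which the bonds change, the electronic energy at B3LYP-D3(BJ)/def2-SVP in the gas phase stands at 60.1 kcal/mol above the minimum at the reactant end of the path; N2-C9 is 1.91 Å long (bond order 0.20), N2-C3 is 1.52 Å long (0.88). The next question is where the summit stands on this stretch. According to the calculation, the transition state comes at 44% of the stretch of the path in which the bonds change. On the position of the summit: the blind forecast that the transition state would be late does not hold: judged by how far the bond changes have come, the transition state is central. The calculation gives for the climb a barrier of 68.2 kcal/mol in electronic energy above the minimum at the reactant end of the path at B3LYP-D3(BJ)/def2-SVP in the gas phase. A second functional on the same geometries gives a barrier of 66.2 kcal/mol in electronic energy above the minimum at the reactant end of the path at ωB97M-V/def2-TZVP//B3LYP-D3(BJ)/def2-SVP in the gas phase. On the height: the blind forecast of 50.0 kcal/mol for the barrier in electronic energy above the minimum at the reactant end of the path at B3LYP-D3(BJ)/def2-SVP in the gas phase came out 18.2 kcal/mol too low.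

Beyond the summit the same two contacts of N2 remain the thing to watch: 75% into the stretch of the path in which the bonds change, the electronic energy at B3LYP-D3(BJ)/def2-SVP in the gas phase stands at 57.8 kcal/mol above the minimum at the reactant end of the path; N2-C9 is 1.51 Å long (bond order 0.88), N2-C3 is 1.88 Å long (0.34). How do the two bonds share the stretch between them? For the closing bond, N2-C9 reaches half of its change at 40% of the stretch of the path in which the bonds change. For the bond to the carbonyl carbon, N2-C3 reaches half of its change at 56% of that stretch. On the sequence: the blind forecast that N2-C3 would change before N2-C9 along the path has the numbers leaning against it: they put N2-C9 ahead, though not by enough on every measure for a firm call. On the shape of the path: the forecast that the path would run in one stage holds: along the path the bonds change in one stage.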